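The two reactants are `[CH2:1]=[CH2:9]`, an alkene that carries only hydrogen atoms on C1 and C9, and `C[O:5][N:7](C=O)[NH2:3]`. In the second molecule N7 bears three groups: the methoxy group through O5, a formyl group, and the amino nitrogen N3, which holds H3. The products are `[H]/[N:3]=[N:7]/C=O` and `C[O:5][CH2:9][CH3:1]`. Setting the two sides next to each other gives the list of changes. C1-H3 forms and C9-O5 forms, so both alkene carbons receive a new substituent. H3-N3 breaks and O5-N7 breaks. C9-C1 drops to a single bond, and N7-N3 rises to a double bond. The six reacting atoms C1, C9, O5, N7, N3 and H3 form a ring at the transition state.

What would one expect from the structures alone? The forecaster pictured a cyclic shift of electrons around this ring, with a hydrogen atom and a methoxy group handed to the two alkene carbons. The forecaster reasoned that the alkene would give no electronic push of its own, so that the cyclic shift should do all the work. It reasoned that the formyl group would weaken the nitrogen-oxygen bond, and it expected a barrier above that of a polar addition. The forecaster argued that hydrogen transfer is light-atom motion that should be advanced while the heavy atoms have moved little. It expected H3 to be stretched from N3 and roughly between its two partners, and it expected the forming carbon-oxygen bond to be long. The forecaster concluded that H3-N3 would be further along than C9-O5.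

The energies are electronic energies at B3LYP-D3/TZVP in the gas phase, each side as the set optimised it, each molecule on its own: the energies and the saddle point come from the RGD1 data set, which assigned the saddle point to this reaction with a trained classifier and reports no path followed from it at a DFT level. Ours are the bond orders (Wiberg, IAO basis) and the IAO charges, at B3LYP-D3(BJ)/def2-SVP on the set's geometries.

The geometry of the ring comes next. The calculation gives C1-H3 at 1.42 Å and C9-O5 at 1.96 Å and H3-N3 at 1.28 Å and O5-N7 at 1.93 Å at the transition state. On the breaking bond to hydrogen: the forecast of 1.30 Å for H3-N3 came out 0.02 Å too long, which counts as a hit. On the forming bond to oxygen: the forecast of 2.00 Å for C9-O5 came out 0.04 Å too long, which counts as a hit. How far has each of these two bonds come? In terms of bond order, H3-N3 has made 47% of its change in bond order, and C9-O5 has made 45% of its change in bond order. On these two bonds: the blind forecast that H3-N3 would be further along than C9-O5 at the transition state does not hold: at the transition state, H3-N3 and C9-O5 are about equally far along. For the two forming bonds the calculation finds that C9-O5 and C1-H3 are about equally far along at the transition state. The remaining bond is the one between oxygen and nitrogen: O5-N7 has made 57% of its change in bond order at the transition state. Over the whole ring, the four forming and breaking bonds have made 48% of their change in bond order on average, and this is a central transition state.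

How high does this saddle point stand? The calculation gives a 53.1 kcal/mol barrier above the separate reactants. On this height: the blind forecast of 32.0 kcal/mol for the barrier came out 21.1 kcal/mol too low. The comparison of the two sides comes out as a -14.2 kcal/mol reaction energy. For the back reaction the calculation gives a 67.3 kcal/mol reverse barrier above the separate products. A second calculation, at the more reliable ωB97M-V/def2-TZVP//B3LYP-D3(BJ)/def2-SVP and with each molecule at its lowest located minimum, gives this step a forward barrier of 62.1 kcal/mol.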